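`CCOC(=O)[C:8]1([Se@:7](C)=[O:5])CC[CH2:1]1`

The ring in which the bonds change has five atoms, C1, H1, O5, Se7 and C8, and it belongs to the step `CCOC(=O)[C:8]1([Se@:7](C)=[O:5])CC[CH2:1]1>>CCOC(=O)[C:8]1=[CH:1]CC1.C[Se:7][OH:5]`. As drawn, from left to right, this step is a selenoxide syn elimination. As drawn, H1 leaves C1 and binds to O5: the H1-O5 bond forms, while the H1-C1 bond and the C8-Se7 bond break. C1-C8 rises to a double bond, and Se7-O5 drops to a single bond. One saddle point links these structures, but how high is its barrier? Which kind of energy is being quoted, from which zero, at which level and in which medium, and how far does the number move with each choice?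

As a starting convention, what follows is electronic energy at ωB97M-V/def2-TZVP on geometries from B3LYP-D3(BJ)/def2-SVP in the gas phase, with each barrier counted from the reactant at its lowest located minimum, wherever nothing else is named. The saddle point of this step presents a barrier of 27.1 kcal/mol in electronic energy above the reactant at its lowest located minimum at ωB97M-V/def2-TZVP//B3LYP-D3(BJ)/def2-SVP in the gas phase. What does the vibrational correction do to this number? With zero-point energy included, the calculation gives a barrier of 23.7 kcal/mol in electronic energy with zero-point energy above the reactant at its lowest located minimum at ωB97M-V/def2-TZVP//B3LYP-D3(BJ)/def2-SVP in the gas phase. The enthalpy scale shows a barrier of 23.4 kcal/mol in enthalpy above the reactant at its lowest located minimum at ωB97M-V/def2-TZVP//B3LYP-D3(BJ)/def2-SVP in the gas phase.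

The free energy of activation is the difference in Gibbs free energy between the saddle point and the reactant at a given temperature and standard state. The harmonic treatment at a pressure standard state yields a barrier of 24.3 kcal/mol in free energy (harmonic, 1 atm) above the reactant at its lowest located minimum at ωB97M-V/def2-TZVP//B3LYP-D3(BJ)/def2-SVP in the gas phase. Treating the low modes separately brings a barrier of 23.9 kcal/mol in free energy (low modes after Grimme, 1 atm) above the reactant at its lowest located minimum at ωB97M-V/def2-TZVP//B3LYP-D3(BJ)/def2-SVP in the gas phase. After a switch to the concentration standard state, the harmonic treatment yields a barrier of 24.3 kcal/mol in free energy (harmonic, 1 M) above the reactant at its lowest located minimum at ωB97M-V/def2-TZVP//B3LYP-D3(BJ)/def2-SVP in the gas phase. The low-mode treatment at that standard state comes to a barrier of 23.9 kcal/mol in free energy (low modes after Grimme, 1 M) above the reactant at its lowest located minimum at ωB97M-V/def2-TZVP//B3LYP-D3(BJ)/def2-SVP in the gas phase.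

What do other levels of theory make of the same geometries? Side by side, on the geometries optimised at B3LYP-D3(BJ)/def2-SVP, the saddle point's and those of the minima on both sides, the barrier in electronic energy above the reactant at its lowest located minimum in the gas phase comes to 17.4 kcal/mol at B3LYP-D3(BJ)/def2-SVP, 20.4 kcal/mol at B3LYP-D3(BJ)/def2-TZVP, 26.1 kcal/mol at M06-2X/def2-TZVP and 27.1 kcal/mol at ωB97M-V/def2-TZVP. Taken as a shift, with B3LYP-D3(BJ)/def2-SVP as the reference, B3LYP-D3(BJ)/def2-TZVP//B3LYP-D3(BJ)/def2-SVP gives a barrier, counted from the reactant at its lowest located minimum, that is 3.0 kcal/mol higher, in electronic energy in the gas phase. Likewise, with B3LYP-D3(BJ)/def2-SVP as the reference, M06-2X/def2-TZVP//B3LYP-D3(BJ)/def2-SVP gives a barrier, counted from the reactant at its lowest located minimum, that is 8.7 kcal/mol higher, in electronic energy in the gas phase.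

Two solvents, each in two continuum models, come last. For the first solvent, going from the gas phase to a conductor-like polarizable continuum model of acetonitrile at B3LYP-D3(BJ)/def2-SVP, in electronic energy, raises the barrier, counted from the reactant at its lowest located minimum, by 2.5 kcal/mol. In its second model, going from the gas phase to the SMD (solvation model based on density) continuum model of acetonitrile at B3LYP-D3(BJ)/def2-SVP, in electronic energy, raises the barrier, counted from the reactant at its lowest located minimum, by 2.1 kcal/mol. For the second solvent, going from the gas phase to a conductor-like polarizable continuum model of toluene at B3LYP-D3(BJ)/def2-SVP, in electronic energy, raises the barrier, counted from the reactant at its lowest located minimum, by 1.4 kcal/mol. In that solvent's second model, going from the gas phase to the SMD (solvation model based on density) continuum model of toluene at B3LYP-D3(BJ)/def2-SVP, in electronic energy, moves the barrier, counted from the reactant at its lowest located minimum, by 1.0 kcal/mol: the two values count as about the same.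

Where does the step lead? The path closes with a reaction energy that comes to -3.3 kcal/mol in electronic energy between the minima at the two ends of the path at B3LYP-D3(BJ)/def2-SVP in the gas phase. The step ends with a reaction energy that comes to -0.6 kcal/mol in electronic energy between the minima at the two ends of the path at ωB97M-V/def2-TZVP//B3LYP-D3(BJ)/def2-SVP in the gas phase.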